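The step as drawn is `CC[C:2]([CH:8]=[CH2:4])=[CH2:5].CN(C)C(=O)[C:7]#[CH:3]>>CC[C:2]1=[CH:8][CH2:4][C:7](C(=O)N(C)C)=[CH:3][CH2:5]1`. In the left-hand molecule, C2 carries an ethyl group. C2 is bonded to the methylene end C5 and to C8, and C8 is bonded to the methylene end C4. In the other molecule, C7 carries the dimethylamide group through its carbonyl carbon, and C3, at the far end of the triple bond, carries one hydrogen. Two new bonds form, C4-C7 and C5-C3. C4-C8 and C2-C5 each drop to a single bond, C8-C2 rises to a double bond, and C7-C3 goes from triple to double. The product is a six-membered ring with the ethyl group and the amide on its two double bonds.

The step drawn here, read from left to right, is a Diels-Alder reaction with an alkyne as the dienophile.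

Turning an acyl group about its bond to the alkyne carbon can give more than one saddle point, and only one of them is given here, so its barrier is not shown to be the lowest; a check of eight reactions of amide, aldehyde, trifluoromethyl ketone and diester alkynes (b3lyp-d3bj with def2-svp, up to five starts each) found two to four, the two lowest about the same in height on six, close on two.

From these structures the forecaster reasoned that the amide carbonyl should make the alkyne a fair electron acceptor, and that the ethyl group should help the other partner a little. It reasoned that an amide would pull weaker than an ester or a ketone, and that a linear triple bond would react somewhat sluggishly because it must bend. The forecaster expected a small cost for bringing the diene into its s-cis shape. It guessed one figure for the barrier from these points. The forecaster reasoned that pi bonds would be traded for sigma bonds. It reasoned that turning an alkyne into an alkene should pay off better than turning an alkene into an alkane. It expected the alkyne case to give off more energy than a comparable alkene case, and it guessed one figure for the release.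

Turning to the calculation, here the level is ωB97M-V/def2-TZVP//B3LYP-D3(BJ)/def2-SVP in the gas phase, energies are told in electronic energy and a barrier is measured from the separated molecules, save where something else is named. The saddle point of this step comes out with a barrier of 18.5 kcal/mol at ωB97M-V/def2-TZVP//B3LYP-D3(BJ)/def2-SVP in the gas phase, in electronic energy, above the separated molecules. The blind forecast of 23.0 kcal/mol for the barrier in electronic energy above the separated molecules at ωB97M-V/def2-TZVP//B3LYP-D3(BJ)/def2-SVP in the gas phase was 4.5 kcal/mol too high.

The reactant end of the path is a minimum of its own, the complex of the two partners. From there the same saddle point carries a barrier of 20.8 kcal/mol at ωB97M-V/def2-TZVP//B3LYP-D3(BJ)/def2-SVP in the gas phase, in electronic energy, above the complex of the two partners.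

Next, the level of theory. Keeping the structures of the saddle point and of the minima on both sides as B3LYP-D3(BJ)/def2-SVP gave them, the barrier in electronic energy above the separated molecules in the gas phase is 12.1 kcal/mol at B3LYP-D3(BJ)/def2-SVP, 20.6 kcal/mol at B3LYP/6-31G(d), 19.0 kcal/mol at ωB97X-D/def2-TZVP and 18.5 kcal/mol at ωB97M-V/def2-TZVP. Each of these can be set against the level that supplied the geometries. Going from B3LYP-D3(BJ)/def2-SVP to B3LYP/6-31G(d)//B3LYP-D3(BJ)/def2-SVP, in electronic energy in the gas phase, raises the barrier, counted from the separated molecules, by 8.5 kcal/mol. In the same comparison, going from B3LYP-D3(BJ)/def2-SVP to ωB97X-D/def2-TZVP//B3LYP-D3(BJ)/def2-SVP, in electronic energy in the gas phase, raises the barrier, counted from the separated molecules, by 6.9 kcal/mol.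

Last comes the surrounding medium, in four cases. The barrier, counted from the separated molecules, moves by 0.8 kcal/mol on the way from the gas phase into a conductor-like polarizable continuum model of acetonitrile, at B3LYP-D3(BJ)/def2-SVP, in electronic energy: the two values count as about the same. Next, the barrier, counted from the separated molecules, moves by 0.4 kcal/mol on the way from the gas phase into the SMD (solvation model based on density) continuum model of acetonitrile, at B3LYP-D3(BJ)/def2-SVP, in electronic energy: the two values count as about the same. Then the barrier, counted from the separated molecules, moves by 0.5 kcal/mol on the way from the gas phase into a conductor-like polarizable continuum model of toluene, at B3LYP-D3(BJ)/def2-SVP, in electronic energy: the two values count as about the same. Finally, the barrier, counted from the separated molecules, moves by 0.3 kcal/mol on the way from the gas phase into the SMD (solvation model based on density) continuum model of toluene, at B3LYP-D3(BJ)/def2-SVP, in electronic energy: the two values count as about the same.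

That leaves the place where the step ends, the ring. The step has a reaction energy of -65.1 kcal/mol at ωB97M-V/def2-TZVP//B3LYP-D3(BJ)/def2-SVP in the gas phase, in electronic energy, between the separate, relaxed molecules of the two sides. The blind forecast of -52.0 kcal/mol for the reaction energy in electronic energy between the separate, relaxed molecules of the two sides at ωB97M-V/def2-TZVP//B3LYP-D3(BJ)/def2-SVP in the gas phase was 13.1 kcal/mol too high. The path has a reaction energy of -61.8 kcal/mol at ωB97M-V/def2-TZVP//B3LYP-D3(BJ)/def2-SVP in the gas phase, in electronic energy, between the minima at the two ends of the path. Its ends show a reaction energy of -62.5 kcal/mol at B3LYP-D3(BJ)/def2-SVP in the gas phase, in electronic energy, between the minima at the two ends of the path.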